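Notes to self on the enol plus propene step, `N/[CH:6]=[CH:5]/[OH:3].C[CH:8]=[CH2:9]>>C[CH:8]([CH3:9])[CH:6](N)[CH:5]=[O:3]`. What sits where, going by the drawings. The enol `N/[CH:6]=[CH:5]/[OH:3]` has the amino group on C6 and the hydroxyl group on C5, with H3 on O3. Propene `[CH2:9]=[CH:8]C` has its methyl group on C8, and C9 is the unsubstituted methylene end. In the product `C[CH:8]([CH3:9])[CH:6](N)[CH:5]=[O:3]` the amino group is still on C6, C5 has become the aldehyde carbon, and C9 is a methyl group.

Bond bookkeeping. C9-H3 forms. C6-C8 forms. O3-H3 breaks. C5-O3 rises to a double bond, C6-C5 drops to a single bond, and C8-C9 drops to a single bond. The reacting atoms O3, H3, C9, C8, C6 and C5 make a ring of six atoms at the transition state.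

What one would expect from the structures alone, going by a blind forecast. The forecaster pictured all six atoms passing through one cyclic event, so it expected no intermediate on the way. The forecaster reasoned that the hydroxyl hydrogen should be the most acidic one present, so its bond to oxygen would loosen first. It reasoned that positive character building up on C8 would be steadied by the methyl group there, and that C6 would then close onto C8. On the height, the forecaster argued that propene should be a poor partner for want of any group that helps it accept electrons, and that the enol would be only a neutral partner. The forecaster thought the ring would demand much organisation, so it expected a costly climb. With so many bonds to rearrange, the forecaster judged that the transition state would be central.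

Conventions, once: what follows is electronic energy at B3LYP-D3(BJ)/def2-SVP in the gas phase wherever nothing else is named, with each barrier counted from the complex of the two partners, and by bond order is meant the Wiberg bond order in the IAO basis.

Now along the path. On the climb, the thing to look at is where H3 stands between O3 and C9, and how distant C6 and C8 still are: 25% into the stretch of the path in which the bonds change, the electronic energy at B3LYP-D3(BJ)/def2-SVP in the gas phase stands at 13.4 kcal/mol above the complex of the two partners; C9-H3 is 1.62 Å long (bond order 0.16), C6-C8 is 2.48 Å long (0.11), O3-H3 is 1.02 Å long (0.69).

Where is the top? In the calculation the transition state comes at 36% of the stretch of the path in which the bonds change. The climb comes out as a barrier of 19.8 kcal/mol in electronic energy above the complex of the two partners at B3LYP-D3(BJ)/def2-SVP in the gas phase. On the same geometries the calculation gives a barrier of 27.0 kcal/mol in electronic energy above the complex of the two partners at ωB97M-V/def2-TZVP//B3LYP-D3(BJ)/def2-SVP in the gas phase. On the height: the blind forecast of 34.0 kcal/mol for the barrier in electronic energy above the complex of the two partners at B3LYP-D3(BJ)/def2-SVP in the gas phase came out 14.2 kcal/mol too high.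

Past the top, look at the carbon-carbon contact and at what remains between H3 and O3: 77% into the stretch of the path in which the bonds change, the electronic energy at B3LYP-D3(BJ)/def2-SVP in the gas phase stands at -2.0 kcal/mol above the complex of the two partners; C9-H3 is 1.10 Å long (bond order 0.90), C6-C8 is 1.96 Å long (0.72), O3-H3 is 1.84 Å long (0.05).

On the number of stages: the blind forecast that the path would run in one stage holds: the path runs in one stage. On where the top lies: the forecast that the transition state would be central holds: judged by how far the bond changes have come, the transition state is central. At the top itself, at the transition state, O3-H3 and C9-H3 are about equally far along, and at the transition state, C9-H3 is further along than C6-C8. On the sequence: the blind forecast that O3-H3 would change before C6-C8 along the path has the numbers leaning in its favour: they put O3-H3 ahead, though not by enough on every measure for a firm call.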